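Which way round does `C#CCC(F)(F)F` add to `N#CCC(CC#N)=[S+][O-]`, and how high is the barrier each way?

Let us begin with what the drawings show. In `N#CC[C:2](CC#N)=[S+:4][O-:3]` the carbon C2 carries two cyanomethyl groups and a double bond to S4, and S4 carries O3. O3 is drawn with the negative formal charge and S4 with the positive one. In `FC(F)(F)C[C:7]#[CH:6]` the triple bond joins C6, which bears a hydrogen, to C7, which bears the trifluoroethyl group. That group reaches C7 through a methylene carbon, with the three fluorines on the next carbon out. The new bonds start at C2 and O3, the two atoms flanking S4. Two bonds form on either path, C2-S4 drops to a single bond, and C6-C7 drops to a double bond. Each product is a ring of five atoms.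

The fork lies in the pairing. On the substituted carbon at carbon path, `N#CC[C:2](CC#N)=[S+:4][O-:3].FC(F)(F)C[C:7]#[CH:6]>>N#CC[C:2]1(CC#N)[S:4][O:3][CH:6]=[C:7]1CC(F)(F)F`, C2-C7 forms and O3-C6 forms. The product is `N#CC[C:2]1(CC#N)[S:4][O:3][CH:6]=[C:7]1CC(F)(F)F`, with the trifluoroethyl group on the ring carbon bonded to C2. On the substituted carbon at oxygen path, `N#CC[C:2](CC#N)=[S+:4][O-:3].FC(F)(F)C[C:7]#[CH:6]>>N#CC[C:2]1(CC#N)[S:4][O:3][C:7](CC(F)(F)F)=[CH:6]1`, C2-C6 forms and O3-C7 forms. The product is `N#CC[C:2]1(CC#N)[CH:6]=[C:7](CC(F)(F)F)[O:3][S:4]1`, with the trifluoroethyl group on the ring carbon bonded to O3.

What would one expect from these structures alone? The forecaster reasoned that the two cyanomethyl groups would make C2 the acceptor end of the molecule, with O3 as the nucleophilic end. It reasoned that the trifluoroethyl group would leave the larger donor coefficient on C6 and would let C7 carry developing positive character. The forecaster argued that C2 should therefore pair with C6 and O3 with C7. It thought that a new bond from C2 to the bare C6 would also spare the two cyanomethyl arms an eclipsing contact with the trifluoroethyl chain. The forecaster judged that the rival pairing would be worse on both counts. It reasoned that the trifluoroethyl group would be only a moderate donor (probably a mistake, as the group is on balance mildly electron-withdrawing), so that the electronic discrimination would not be large. The forecaster expected that the substituted carbon at oxygen path would have the lower barrier, and it guessed a size for the gap as well.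

What follows is electronic energy at ωB97M-V/def2-TZVP on geometries from B3LYP-D3(BJ)/def2-SVP in the gas phase wherever nothing else is named, with each barrier counted from the separated molecules. As to the direction, the blind forecast that the substituted carbon at oxygen path would have the lower barrier holds: the barrier in electronic energy above the separated molecules at ωB97M-V/def2-TZVP//B3LYP-D3(BJ)/def2-SVP in the gas phase on the substituted carbon at oxygen path, 19.9 kcal/mol, is lower than that on the substituted carbon at carbon path, 23.0 kcal/mol. The blind forecast of 3.0 kcal/mol for the gap by which the substituted carbon at oxygen path would lie below the other, both barriers taken in electronic energy above the separated molecules at ωB97M-V/def2-TZVP//B3LYP-D3(BJ)/def2-SVP in the gas phase, came out 0.1 kcal/mol too small, which counts as a hit.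

In the calculation, the barrier in electronic energy above the separated molecules at ωB97M-V/def2-TZVP//B3LYP-D3(BJ)/def2-SVP in the gas phase of the substituted carbon at carbon path lies 3.1 kcal/mol above that of the substituted carbon at oxygen path, and the substituted carbon at oxygen path is favoured over the substituted carbon at carbon path, of the paths computed. For a second look at the same two saddle points, the barrier in electronic energy above the separated molecules at B3LYP-D3(BJ)/def2-SVP in the gas phase on the substituted carbon at carbon path, 12.4 kcal/mol, is higher than that on the substituted carbon at oxygen path, 10.2 kcal/mol. Turning from the saddle points to the products, the reaction energy in electronic energy between the separate, relaxed molecules of the two sides at ωB97M-V/def2-TZVP//B3LYP-D3(BJ)/def2-SVP in the gas phase on the substituted carbon at oxygen path, -55.8 kcal/mol, is lower than that on the substituted carbon at carbon path, -53.5 kcal/mol.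

Now, what do the two saddle points look like? One convention comes in here: by bond order is meant the Wiberg bond order in the IAO basis, by charge the IAO charge, at B3LYP-D3(BJ)/def2-SVP. At each transition state the reacting atoms form a ring of five atoms, and the transition state is early in both paths. Take the pairing of C2 with C7 and O3 with C6. The optimised structure has C2-C7 at 2.33 Å and O3-C6 at 2.10 Å at the transition state of the substituted carbon at carbon path, and at the transition state of the substituted carbon at carbon path, C2-C7 and O3-C6 are about equally far along. Its rival shows C2-C6 at 2.19 Å and O3-C7 at 2.26 Å at the transition state of the substituted carbon at oxygen path.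

The charges let us set the two structures side by side, one atom at a time. At C2, the charge on C2 at the transition state of the substituted carbon at oxygen path, -0.11 e, and that at the transition state of the substituted carbon at carbon path, -0.12 e, are about the same. At the oxygen end, the charge on O3 at the transition state of the substituted carbon at carbon path, -0.67 e, is more positive than that at the transition state of the substituted carbon at oxygen path, -0.72 e.

Does the barrier go with the charge on O3 at the transition state?

In this pair the lower barrier in electronic energy above the separated molecules at ωB97M-V/def2-TZVP//B3LYP-D3(BJ)/def2-SVP in the gas phase goes with the more negative charge on O3 at the transition state.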